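In `CO[C:9]1=[CH:3]C[CH:6]=[CH:2]1.FC(F)[CH:7]=[O:1]>>CO[C:9]1=[CH:2][C@@H:6]2C[C@H:3]1[O:1][C@H:7]2C(F)F` two bonds have to be made, C6-C7 and C3-O1. No bond has to break outright as drawn, but others change their drawn order. C7-O1 drops to a single bond, and C6-C2 and C9-C3 each drop to a single bond, while C2-C9 rises to a double bond. What do the structures say about the ends of the new bonds? C3 and C6 are the two ring carbons joined to the methylene carbon of the five-membered ring. C7 carries the difluoromethyl group, and the methoxy group stands on C9.

The step drawn here, read from left to right, is a hetero-Diels-Alder reaction of a diene with a heterodienophile.

What has to be known about the geometry? The saddle point and the minima on both sides were optimised at B3LYP-D3(BJ)/def2-SVP, and every other level is a single point on those geometries. At the saddle point the reacting atoms form a ring of six atoms, and its shape is exo.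

Two questions stay open. How high is this saddle point at each level, and how far apart do those numbers lie? Each level has to be asked in turn. Here the level is B3LYP-D3(BJ)/def2-SVP in the gas phase, energies are told in electronic energy and a barrier is measured from the separated molecules, save where something else is named.

Begin with the level that located the saddle point. The calculation assigns this step a barrier of 12.6 kcal/mol in electronic energy above the separated molecules at B3LYP-D3(BJ)/def2-SVP in the gas phase. Does that number survive a change of level? A single point on the same structures returns a barrier of 9.7 kcal/mol in electronic energy above the separated molecules at PBE0-D3(BJ)/def2-SVP//B3LYP-D3(BJ)/def2-SVP in the gas phase. A third level still has to be heard, and its single point brings a barrier of 15.7 kcal/mol in electronic energy above the separated molecules at ωB97X-D/def2-SVP//B3LYP-D3(BJ)/def2-SVP in the gas phase.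

Now the reaction energies, taken in the same order. The geometry's own level assigns a reaction energy of -18.2 kcal/mol in electronic energy between the separate, relaxed molecules of the two sides at B3LYP-D3(BJ)/def2-SVP in the gas phase. The next single point yields a reaction energy of -26.9 kcal/mol in electronic energy between the separate, relaxed molecules of the two sides at PBE0-D3(BJ)/def2-SVP//B3LYP-D3(BJ)/def2-SVP in the gas phase. The last one yields a reaction energy of -22.8 kcal/mol in electronic energy between the separate, relaxed molecules of the two sides at ωB97X-D/def2-SVP//B3LYP-D3(BJ)/def2-SVP in the gas phase.

How large is each shift? Take the barrier again, and set each single point against the level of the geometry. In electronic energy in the gas phase, the change from B3LYP-D3(BJ)/def2-SVP to PBE0-D3(BJ)/def2-SVP//B3LYP-D3(BJ)/def2-SVP lowers the barrier, counted from the separated molecules, by 2.9 kcal/mol. For the other single point, in electronic energy in the gas phase, the change from B3LYP-D3(BJ)/def2-SVP to ωB97X-D/def2-SVP//B3LYP-D3(BJ)/def2-SVP raises the barrier, counted from the separated molecules, by 3.1 kcal/mol.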